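`FC(F)[CH2:7][OH:5].CC[N:1]=[C:9](C)C`

What happens to the barrier of this double hydrogen transfer when the group on N1 changes from ethyl to 4-bromophenyl?

I start from the drawings. The ethyl member is `FC(F)[CH2:7][OH:5].CC[N:1]=[C:9](C)C>>FC(F)[CH:7]=[O:5].CC[NH:1][CH:9](C)C`. The 4-bromophenyl member is `FC(F)[CH2:7][OH:5].C[C:9](C)=[N:1]c1ccc(Br)cc1>>FC(F)[CH:7]=[O:5].C[CH:9](C)[NH:1]c1ccc(Br)cc1`. Both members share the alcohol `OCC(F)F`. Its partner is `CCN=C(C)C` in one member and `CC(C)=Nc1ccc(Br)cc1` in the other.

I read off what has to happen. Two hydrogens leave the alcohol. H7 moves from C7 to C9, and H5 moves from O5 to N1. So H7-C9 and H5-N1 form, while H7-C7 and O5-H5 break. C7-O5 rises to a double bond, and C9-N1 drops to a single bond.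

Now the change itself. The varied group sits directly on N1, an atom that takes on a new bond. C9 is the next atom along. Everything else in the two reactions is identical.

That leaves me three questions. How high is each barrier? How far has the bond at N1 come in each member? Does anything differ at C9 or on the alcohol side?

Energies come next. Here the level is ωB97M-V/def2-TZVP//B3LYP-D3(BJ)/def2-SVP in the gas phase, energies are told in electronic energy and a barrier is measured from the separated molecules, save where something else is named. In the calculation, from the ethyl member to the 4-bromophenyl member the barrier in electronic energy above the separated molecules at ωB97M-V/def2-TZVP//B3LYP-D3(BJ)/def2-SVP in the gas phase goes up by 3.7 kcal/mol, from 25.0 kcal/mol to 28.7 kcal/mol.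

I turn to the transition state of each member. Bond orders are Wiberg bond orders in the IAO basis, at B3LYP-D3(BJ)/def2-SVP. I start with H5-N1, the bond on the changed atom, and I set it beside H7-C9. At the transition state of the ethyl member, H5-N1 is further along than H7-C9, and at the transition state of the 4-bromophenyl member, H7-C9 is less advanced than H5-N1.

Then I compare the same bond with H7-C7. H5-N1 is further along than H7-C7 at the transition state of the ethyl member, and at the transition state of the 4-bromophenyl member, H7-C7 is less advanced than H5-N1.

O5-H5 is the bond that releases H5 towards N1. Where does it stand beside H5-N1? At the transition state of the ethyl member, O5-H5 and H5-N1 are about equally far along, and at the transition state of the 4-bromophenyl member, O5-H5 and H5-N1 are about equally far along.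

Now the other hydrogen, H7, between C7 and C9. H7-C7 and H7-C9 are about equally far along at the transition state of the ethyl member, and H7-C7 and H7-C9 are about equally far along at the transition state of the 4-bromophenyl member.

I put the two members side by side. The two members are about the same in the mean share of their change in bond order that the four forming and breaking bonds have made, the share of its change in bond order that H7-C9 has made, the share of its change in bond order that H5-N1 has made, the share of its change in bond order that H7-C7 has made, the share of its change in bond order that O5-H5 has made and the synchronicity, all at the transition state. For the position along the path, the transition state is central in both members.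

Where does the step end? By the calculation, the reaction energy in electronic energy between the separate, relaxed molecules of the two sides at ωB97M-V/def2-TZVP//B3LYP-D3(BJ)/def2-SVP in the gas phase for the 4-bromophenyl member, 3.4 kcal/mol, is lower than that for the ethyl member, 5.0 kcal/mol.

One question remains: how far does the effect hang on the method? As computed, the barrier in electronic energy above the separated molecules at B3LYP-D3(BJ)/def2-SVP in the gas phase for the ethyl member, 13.3 kcal/mol, is lower than that for the 4-bromophenyl member, 16.2 kcal/mol.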